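`[Pd:2]([Br:4])([CH2:1][CH2:6]c1nc(N(C)C)c2ncn(c2n1)Cc1ccc(cc1)N)<-[P:3](c1ccccc1)(c1ccccc1)c1ccccc1`

On both sides of the step Pd2 keeps P3 with its phenyl rings and Br4, and the purine core with its dimethylamino group and aminobenzyl arm comes through untouched, hanging from C6. Here is the step: `[Pd:2]([Br:4])([CH2:1][CH2:6]c1nc(N(C)C)c2ncn(c2n1)Cc1ccc(cc1)N)<-[P:3](c1ccccc1)(c1ccccc1)c1ccccc1>>[PdH:2]<-1([Br:4])(<-[CH2:1]=[CH:6]1c1nc(c2c(n1)n(Cc1ccc(N)cc1)cn2)N(C)C)<-[P:3](c1ccccc1)(c1ccccc1)c1ccccc1`. The change drawn is a beta-hydride elimination at palladium. Arrows mark atoms through which ligands lend electrons to the metal, and neighbouring carbons with arrows are held side-on as one unit. Both energies and geometries rest on the neural network potential OrbMol v2. Time to read what sits on the metal. In the starting complex Pd2 bears triphenylphosphine and bromide. In the drawing Pd2-H6 forms while C6-H6 breaks; C6 joins Pd2 as part of the bound alkene. At the start H6 and C6 are held by Pd2 in an agostic contact that is not drawn.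

The forecaster had the drawing, the type of step and a note on the start, and no number. It reasoned that the start was already a side-on held state, with the carbon-hydrogen bond leaning on a palladium with few true ligands, so much of the cost of bringing the hydrogen over had been paid, and a short rotation of the chain with a sliding hydrogen called for a small barrier. It took the carbon opposite the phosphine as a strong pairing that weakened that metal-carbon bond and kept the metal eager for the hydrogen, and it took bromide, a weak partner opposite the incoming hydrogen, as allowing a short, strong metal-hydrogen bond that pulled the saddle down further. It judged that the purine-like ring made the leaving hydrogen somewhat readier to go, conjugated with the forming double bond, and, being electron-poor, helped hold the alkene on the metal by accepting electrons back from it. The remote dimethylamino and aminobenzyl groups were thought to matter little, and the bulky phosphine only mildly to favour the change. Breaking an already weakened bond while gaining a hydride and a bound alkene looked to it like a near balance, with the product slightly uphill. The saddle, it thought, was going to be late, with the hydrogen almost fully on the metal and the carbon-hydrogen bond well stretched.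

Energies first. OrbMol v2 aims to copy ωB97M-V/def2-TZVPD; a small network taught at this level on like steps corrected its electronic energies. Zero-point energy is not part of the electronic energies, while a hydrogen moves in this step. Barriers count from the starting form, as gas-phase electronic energy. The path then takes a climb of 1.3 kcal/mol to the saddle point. The path began from one starting conformer. The guess for the barrier, 4.0 kcal/mol, came out 2.7 kcal/mol too high. The second minimum sits 2.5 kcal/mol below the first. On the end minus the start the forecaster offered 2.0 kcal/mol, which is 4.5 kcal/mol too high. In one direction, forward or back, the barrier is near the error of the method.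

How far does the hydrogen get from its carbon? C6-H6 is 1.23 Å before the step and 1.62 Å at the saddle point; the guess of 1.50 Å for C6-H6 at the transition state turned out 0.12 Å too short. And how far along is it on the metal side? At the transition state Pd2-H6 is 1.56 Å, after the step 1.53 Å; for Pd2-H6 at the saddle point the forecast was 1.60 Å, 0.04 Å too long. The frame around the metal moves along with it. Pd2-C6 passes from 2.26 Å before the step to 2.24 Å at the saddle point. Pd2-C1 moves from 2.02 Å before the step to 2.14 Å at the transition state and to 2.32 Å after the step. Pd2-P3 moves from 2.37 Å through 2.31 Å in the transition state to 2.24 Å. C1-C6 passes from 1.47 Å through 1.40 Å at the saddle point to 1.36 Å. Pd2-Br4 stands at 2.51 Å in the transition structure, against 2.46 Å before the step and 2.54 Å after the step. At the start C1 stands across Pd2 from P3, at the end the former H6 from Br4, and no rearranged form was computed. The earlier and later steps of the cycle were not calculated.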